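`O/[CH:2]=[CH:6]/C=C\[CH:4]=[O:1]`

Let us start at the board with the ring in which the bonds change: O1, C2, C6 and C4. At the saddle point these reacting atoms form a ring of four atoms. The whole step is `O/[CH:2]=[CH:6]/C=C\[CH:4]=[O:1]>>O[CH:2]1[O:1][CH:4]2C=C[CH:6]21`.

We read the open chain `O/[CH:2]=[CH:6]/C=C\[CH:4]=[O:1]` from its two ends. At one end stands the aldehyde, carbon C4 doubly bonded to O1. At the other end stands C2, which carries the hydroxyl group and is doubly bonded to C6. Between C6 and C4 lie two unlabelled carbons with a double bond of their own.

Now the product, `O[CH:2]1[O:1][CH:4]2C=C[CH:6]21`. C4-C6 is a new bond, and with the two unlabelled carbons it closes a carbon ring that keeps one double bond. C2-O1 is a new bond as well, and it closes a ring that holds the oxygen. C2-C6 drops to a single bond. C4-O1 drops to a single bond. The two rings as drawn share the C4-C6 edge, and the hydroxyl group stays on C2.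

So two bonds form and two double bonds become single, all in one step. The saddle point and the minima on either side of it are optimised at B3LYP-D3(BJ)/def2-SVP, and every other level is a single point on those structures. What do we want to learn from that? How high is the climb at the geometry's own level? How much does that number move when we change the level and leave the structures alone? Which way does each change go?

Before any energy goes on the board we fix our convention: what follows is electronic energy at B3LYP-D3(BJ)/def2-SVP in the gas phase wherever nothing else is named, with each barrier counted from the minimum at the reactant end of the path.

We take the shifts in turn, beginning with the neighbour in name. According to the calculation, in electronic energy in the gas phase, the change from B3LYP-D3(BJ)/def2-SVP to B3LYP/def2-SVP//B3LYP-D3(BJ)/def2-SVP moves the barrier, counted from the minimum at the reactant end of the path, by 0.6 kcal/mol, which counts as about the same. Next we go to the second single-point level, where in electronic energy in the gas phase, the change from B3LYP-D3(BJ)/def2-SVP to M06-2X/def2-TZVP//B3LYP-D3(BJ)/def2-SVP lowers the barrier, counted from the minimum at the reactant end of the path, by 7.9 kcal/mol. For the third one, in electronic energy in the gas phase, the change from B3LYP-D3(BJ)/def2-SVP to ωB97M-V/def2-TZVP//B3LYP-D3(BJ)/def2-SVP lowers the barrier, counted from the minimum at the reactant end of the path, by 10.2 kcal/mol.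

Now we write the barriers themselves underneath, in the same order of levels. Computed side by side, with the saddle point and the minima on both sides kept as optimised at B3LYP-D3(BJ)/def2-SVP, the barrier in electronic energy above the minimum at the reactant end of the path in the gas phase comes to 77.4 kcal/mol at B3LYP-D3(BJ)/def2-SVP, 78.0 kcal/mol at B3LYP/def2-SVP, 69.5 kcal/mol at M06-2X/def2-TZVP and 67.2 kcal/mol at ωB97M-V/def2-TZVP.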